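A forecaster working blind could see the structures, the list of changing bonds and the kind of calculation asked for, and could see no number from that calculation. The drawing is this: `C(F)(c1ccc(-c2nnc(o2)N(c2c(C)c(C)c(c(C)n2)O)[C:3](=[O:5])[O:9][C:8](C)(C)[CH3:7])cc1)(F)F>>FC(F)(c1ccc(cc1)-c1oc(nn1)N([C:3]([OH:5])=[O:9])c1c(C)c(c(O)c(C)n1)C)F.[C:8](C)(C)=[CH2:7]`. The reaction is a loss of isobutene from a tert-butyl carbamate.

On the left, C3 is the carbamate carbon. It carries O5 by a double bond, O9 by a single bond, and a nitrogen. That nitrogen also bears a trimethylpyridine ring with a hydroxy group, and an oxadiazole ring with a trifluoromethylphenyl group. O9 is bonded to C8, the central carbon of the tert-butyl group, and C7 is one of its methyl carbons, with H7 on it. Between the two sides of the arrow, O5-H7 forms, O9-C8 breaks and C7-H7 breaks. C3-O5 turns into a single bond, C3-O9 turns into a double bond, and C8-C7 becomes double.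

The forecaster pictured a cyclic elimination with O5 pulling H7 off C7 while O9-C8 breaks. It reasoned that the tert-butyl part would look like an incipient cation and the carboxyl part like an incipient carboxylate. The tertiary centre should stabilise that positive charge through its methyl groups. The forecaster thought that the two electron-poor rings on the nitrogen would draw its lone pair away from the carbonyl. It expected that to make the carbamate a better leaving group, though the basicity of O5 should fall slightly. The forecaster judged that the net effect would be a reduction of the barrier compared with a simple carbamate. In the gas phase nothing would stabilise the charge separation, so the barrier should stay substantial. The forecaster reasoned from simple tert-butyl esters in the gas phase as a yardstick. It reasoned that a purely electronic barrier would lack the zero-point relief of the weakening carbon-hydrogen stretch and would come out above that yardstick. The forecaster concluded that the activating substituents would be set against this. For the geometry, H7 should sit roughly between C7 and O5. The forecaster reasoned that an acidic methyl and a strongly basic incipient carboxylate would carry the hydrogen transfer fairly far.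

A neural network potential named OrbMol v2 supplied energies and geometries. The potential approximates ωB97M-V/def2-TZVPD. The electronic energies were corrected by a small network trained on like steps at the potential's target DFT level. Gas-phase electronic energy is meant, counted from the minimum on the reactant side.

For this step the computation yields a barrier that comes to 40.7 kcal/mol. The blind forecast of 37.0 kcal/mol for the barrier was 3.7 kcal/mol too low. The energy balance of the step is a reaction energy that comes to 13.8 kcal/mol between the two end minima, where the products stay together as one complex. The barrier is that of one starting conformer.

The carbon-oxygen bond that breaks comes next. The optimised structures have O9-C8 at 1.47 Å in the path's first minimum and O9-C8 at 2.26 Å at the transition state. The Wiberg bond orders come from GFN2-xTB. On that count the saddle point carries an O9-C8 bond order of 0.14 at the transition state. Around the carbamate carbon it has a C3-O5 bond order of 1.37 and a C3-O9 bond order of 1.52, and the isobutene part has a C8-C7 bond order of 1.38.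

Now H7 itself. The C7 side shows a C7-H7 distance of 1.09 Å in the path's first minimum and C7-H7 at 1.26 Å at the transition state. The guess of 1.30 Å for C7-H7 turned out 0.04 Å too long. The same bond has a C7-H7 bond order of 0.54. The O5 side carries an O5-H7 bond order of 0.28. The product has an O5-H7 distance of 0.98 Å at the path's end, and the saddle point has O5-H7 at 1.41 Å at the saddle point. The guess of 1.33 Å for O5-H7 turned out 0.08 Å too short. Zero-point energy is left out of the electronic energies, while a hydrogen moves in this step.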